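The ring to keep in view in `[H]/N=[C:2](/[NH2:3])[C:5](C)(N)[C:9]#N>>C[C:5](N)=[C:2]=N.N#[C:9][NH2:3]` is the ring of the reacting atoms at the saddle point: four atoms, C2, N3, C9 and C5, and the reactant already has three of its four links in place, with N3 on C2, C2 on C5 and C5 on C9. A carbon-nitrogen bond forms, a carbon-carbon bond breaks, a carbon-nitrogen bond breaks and a carbon-carbon single bond becomes a double bond: this step and the other members of its class, steps that start from one molecule, taken from two public data sets and computed anew, share this pattern of bonds. The class takes in which changing bonds share an atom and leaves out all else in a structure; in size the members go up to 10 non-hydrogen atoms.

The reactant is an amidine. C2 carries the amino nitrogen N3, an imine nitrogen with its one hydrogen drawn explicitly, and C5. C5 is a quaternary carbon: beside C2 it bears a methyl group, an amino group and the cyano group, whose carbon is C9 and whose nitrogen is triply bonded to it. N3 and C9 have no bond in the reactant, and they stand on the two neighbouring carbons C2 and C5.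

N3-C9 forms, and this new bond is the one link that closes the ring. C2-N3 breaks and C5-C9 breaks, which splits the one molecule into two. One product is cyanamide, in which the nitrile carbon C9 now bears N3 as its amino group. The other is a ketenimine: C5-C2 rises to a double bond, C5 has the methyl and amino groups as its other two neighbours, and C2 has just C5 and the imine nitrogen, with a double bond to each.

Measured from the minimum at the reactant end of the path, the two barriers share one level, B3LYP-D3(BJ)/def2-SVP, which also gave geometries and harmonic frequencies; the gas counts as ideal, 1 atm, 298.15 K; in this class one molecule passes through the saddle point. A Gibbs free energy of activation adds to the electronic barrier the changes in zero-point energy, thermal enthalpy and, times minus the temperature, entropy. -1.3 kcal/mol: that is the correction of this step, whose barrier is 83.5 kcal/mol in electronic energy and 82.2 kcal/mol in free energy. The class is counted over 387 steps: their median correction is -1.9 kcal/mol, and four in five of them fall between -3.4 kcal/mol and -0.8 kcal/mol; the step told here lies inside that range. To estimate a further step of this class, take 1.9 kcal/mol off its electronic barrier and expect to be within 1.5 kcal/mol, as for at least four in five counted steps. The rule's answer for this step is 81.6 kcal/mol, the calculated barrier 82.2 kcal/mol; they part by 0.6 kcal/mol: inside the margin.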